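A: The forecaster's first thought came from this drawing: `CO[C:9](=O)[CH2:8][CH:7](N)[CH2:5]C>>N[CH:7]=[CH2:8].CO[C:9](=O)[CH2:5]C`. The forecaster thought of a four-centre rearrangement.

B: Which atoms take part?

A: C7 carries the amino group and, through C5, the ethyl group. C8 links C7 to the ester carbon C9. C5-C9 forms, C7-C5 breaks, C8-C9 breaks, and C7-C8 rises to a double bond. The reacting atoms C5, C7, C8 and C9 form a ring of four atoms. The two fragments that come out are `C=CN` and `CCC(=O)OC`.

B: How did the forecaster picture that shift?

A: The forecaster pictured an alkyl group moving from C7 to C9 through a four-membered array. The forecaster reasoned that such a migration would be electronically disfavoured. It argued that the migrating carbon could not keep good overlap with both termini at once. It also thought that no lone pair or pi system would bridge the gap.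

B: Would the substituents help?

A: The forecaster judged that the amino group would help somewhat by stabilising the developing double bond. The ester carbonyl should be a reasonable acceptor for the incoming carbon. The forecaster concluded that neither could turn the shift into a low-energy process.

B: And the shape of the saddle point?

A: The forecaster expected it to sit near the middle of the path with long, comparable partial bonds.

B: What about the two bonds that break?

A: The forecaster guessed that C7-C5 would be the longer of the two. It reasoned that C8-C9 would be slightly shorter because its electrons would feed the new double bond.

B: Let us go to the calculation. How high is the climb?

A: Barriers are counted from the minimum at the reactant end of the path; unless something else is named they are given in electronic energy, in the gas phase, at ωB97M-V/def2-TZVP//B3LYP-D3(BJ)/def2-SVP. Keeping the structures of the saddle point and of the minima on both sides as B3LYP-D3(BJ)/def2-SVP gave them, the barrier in electronic energy above the minimum at the reactant end of the path in the gas phase is 83.8 kcal/mol at B3LYP-D3(BJ)/def2-SVP, 89.3 kcal/mol at M06-2X/def2-TZVP and 88.5 kcal/mol at ωB97M-V/def2-TZVP. The blind forecast of 75.0 kcal/mol for the barrier in electronic energy above the minimum at the reactant end of the path at ωB97M-V/def2-TZVP//B3LYP-D3(BJ)/def2-SVP in the gas phase was 13.5 kcal/mol too low.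

B: What is the balance of the whole step?

A: For the overall balance the calculation gives a 15.2 kcal/mol reaction energy in electronic energy between the minima at the two ends of the path at ωB97M-V/def2-TZVP//B3LYP-D3(BJ)/def2-SVP in the gas phase.

B: Now the geometry. What becomes of C7-C5?

A: The optimised structures show C7-C5 at 1.55 Å at the reactant end of the path and C7-C5 at 2.46 Å at the transition state. The forecast of 2.20 Å for C7-C5 was 0.26 Å too short.

B: And C8-C9?

A: Here the computed distances are C8-C9 at 1.51 Å at the reactant end of the path and C8-C9 at 1.53 Å at the transition state. For this distance, the forecast of 2.10 Å for C8-C9 was 0.57 Å too long.

B: What of the new bond between C5 and C9?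

A: The computed path has C5-C9 at 1.99 Å, and next comes C5-C9 at 1.51 Å at the product end of the path.

B: How far have the bonds come in electronic terms?

A: The charges are IAO charges and the bond orders are of Wiberg's kind, in the IAO basis, at B3LYP-D3(BJ)/def2-SVP. The calculation assigns a bond order of 0.52 for C5-C9 at the transition state and a bond order of 0.18 for C7-C5. Beside them stand a bond order of 0.91 for C8-C9 and a bond order of 1.03 for C7-C8.

B: And the charges on the carbons at the two ends of the new bond?

A: On the migrating carbon the calculation places C5 with a charge of -0.25 e at the reactant end of the path and C5 with a charge of -0.40 e at the transition state. The ester carbon has C9 with a charge of 0.51 e at the reactant end of the path and C9 with a charge of 0.46 e at the transition state.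

B: Can the bond changes be put on a common scale?

A: C5-C9 has covered 53% of the way to its product bond order, and C7-C5 has covered 82% of the way to its product bond order. C8-C9 has covered 7% of the way to its product bond order.

B: Where does that leave the saddle point on the path?

A: On average the three forming and breaking bonds stand at 47% of their change in bond order, with a synchronicity of 0.57 at the transition state. The blind forecast that the transition state would be central holds: the saddle point is central.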